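The forecaster had the drawing of the step in front of it: the structures, the bonds that change, the level and the medium. It had no computed number of any kind. The step as drawn is `c1c(F)cc2sc(nc2c1)NC(=O)N[c:5]1ccc[c:2]([O:3][C:4](C)([CH:8]=[CH2:1])C)[cH:6]1>>C1[C:2]([C@H:6]([C:5](NC(=O)Nc2nc3ccc(cc3s2)F)=CC=1)[CH2:1][CH:8]=[C:4](C)C)=[O:3]`. This is the Claisen rearrangement of an allyl aryl ether.

Read the reactant from the oxygen outward. O3 links ring carbon C2 to C4, and C4 carries two methyl groups and a vinyl group made of C8 and C1. C6 is the ring carbon between C2 and C5, and C5 bears the urea nitrogen. The urea and the fluorine-bearing fused ring system at its far side are drawn the same on both sides. Across the step, C1-C6 forms and C4-O3 breaks. O3-C2 becomes a double bond, C8-C4 turns into a double bond, and C1-C8 drops to a single bond. In the product the six-membered ring is no longer a benzene ring, and C6 carries a hydrogen and the new side chain.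

The forecaster reasoned that giving up the benzene ring would cost energy. It expected C4 to ease the step, because the two methyl groups should stabilise the partial positive and radical character that develops as the oxygen leaves. The new double bond at C4 should also gain from being more substituted. The forecaster argued that the nitrogen on C5 would push electron density into C6 and help it bond to C1. It expected the new bond at C6, beside the carbon bearing that nitrogen, to give the product some stabilisation. It concluded that these features would bring the barrier below that of the unsubstituted allyl aryl ether. The forecaster pictured C4-O3 as stretched past its normal length at the saddle point, because the tertiary centre should weaken it. In the forecaster's view C1-C6 would stay long there, since C1 would only have begun to engage the ring.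

Now the same structures with numbers behind them. A neural network potential named OrbMol v2 produced both geometries and energies. Numbers mean gas-phase electronic energy, counted from the minimum on the reactant side, if nothing else is said.

The energy comes before the geometry. For the height of this step the calculation yields a 33.0 kcal/mol barrier. The blind guess of 30.0 kcal/mol for the barrier lies 3.0 kcal/mol under the calculated value. The balance of the step is a 6.1 kcal/mol reaction energy, between the path's two minima. The path began from a single initial conformer.

Next come the bonds at the transition state. Wiberg bond orders were computed with GFN2-xTB. Around the ring carbon C6, the computed structure has a bond order of 1.19 for C2-C6 at the saddle and a bond order of 1.23 for C5-C6. The oxygen side shows a bond order of 1.44 for O3-C2. Along the chain there are a bond order of 1.40 for C8-C4 and a bond order of 1.49 for C1-C8. The new bond and the breaking bond carry a bond order of 0.34 for C1-C6 and a bond order of 0.27 for C4-O3.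

Lengths complete the picture. The reactant has a C4-O3 distance of 1.46 Å at the reactant end of the path, and the saddle point has C4-O3 measuring 2.13 Å in the transition structure. The forecast of 2.30 Å for C4-O3 is 0.17 Å longer than the calculated value. For the new bond, the product has C1-C6 measuring 1.57 Å at the product end of the path, and the saddle point has C1-C6 of length 2.18 Å at the saddle point. The guess of 2.45 Å for C1-C6 is 0.27 Å longer than the calculated value. The potential stands in for ωB97M-V/def2-TZVPD. To agree with DFT on similar steps, the energy of the saddle point was lowered by three tenths of a kcal/mol.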